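The ring in which the bonds change at the transition state of the step `CCC(=O)/[CH:2]=[CH:3]/[CH2:4][O:7][CH:6]=[CH2:8]>>CCC(=O)[C@@H:2]([CH2:8][CH:6]=[O:7])[CH:3]=[CH2:4]` has six atoms, C2, C3, C4, O7, C6 and C8, and its shape is boat, with the ketone's carbonyl group s-cis to the reacting double bond beside it. Those six atoms can be traced along the chain of the reactant `[CH2:8]=[CH:6][O:7][CH2:4]/[CH:3]=[CH:2]/C(=O)CC`. An ethyl ketone stands at one end of the molecule, and its carbonyl carbon is bonded to C2. C2 is joined by a double bond to C3, drawn trans. C3 is bonded to the methylene carbon C4, C4 to the ether oxygen O7, and O7 to C6, which carries a double bond to the terminal methylene carbon C8. The molecule is thus an allyl vinyl ether with a ketone on the allyl part. Between the double bond at one end of this run and the double bond at the other lie three single bonds. The two end carbons of the run, C2 and C8, share no bond in the reactant, and in the product `[CH2:4]=[CH:3][C@H:2]([CH2:8][CH:6]=[O:7])C(=O)CC` they are bonded to each other. C8-C2 forms and O7-C4 breaks, so one bond forms and one breaks. The other four changes run along the same six atoms: C6-O7 rises to a double bond, C4-C3 rises to a double bond, C8-C6 drops to a single bond, and C3-C2 drops to a single bond. The oxygen ends up on C6 alone, as the oxygen of an aldehyde, and C3 and C4 become a vinyl group. C2 now carries four different groups: a hydrogen, the propanoyl group, that vinyl group and the methylene carbon C8 leading to the aldehyde, so the product has a stereocentre at C2. The carbonyl group and the ethyl group of the ketone lie outside the six reacting atoms, and none of their bonds changes.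

No structure was relaxed in a solvent: each number there rests on single points at the gas-phase geometries and is set against the gas phase; energies are electronic, at B3LYP-D3(BJ)/def2-SVP, the barrier counted from the minimum at the reactant end of the path; 0.5 kcal/mol or less counts as about the same. The calculation gives this step a barrier of 30.8 kcal/mol in the gas phase. Acetonitrile lowers the barrier by 0.9 kcal/mol in the conductor-like model and lowers it by 0.7 kcal/mol in SMD. Toluene lowers the barrier by 0.5 kcal/mol in the conductor-like model and lowers it by 0.4 kcal/mol in SMD: both count as about the same as in the gas phase. Acetonitrile and toluene leave the barrier about where the other does, 0.4 kcal/mol apart, both in the conductor-like model. Charges are IAO charges. The labelled atoms are C2, C3, C4, O7, C6 and C8 as drawn, and at them C8-C2 forms, O7-C4 breaks, C6-O7 rises to a double bond, C4-C3 rises to a double bond, C8-C6 drops to a single bond and C3-C2 drops to a single bond. The labelled atoms bear 0.18 e more charge, whatever its sign, at the transition state than at the reactant end of the path. In every 100 steps computed alike whose labelled atoms bear over 0.10 e more charge, signs aside, at the transition state, acetonitrile in the conductor-like model lowers the barrier in 64, raises it in 16 and leaves it about the same in 20: this step belongs to the 64 with the lower barrier; in SMD acetonitrile lowers this step's barrier.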